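`C/[CH:8]=[N+:2](/C)[O-:9].C[C:3](C1CC1)=[S:1]`

One swap separates these two reactions: the group on C8 of the dipole is methyl in `C/[CH:8]=[N+:2](/C)[O-:9]` and cyano in `C/[N+:2]([O-:9])=[CH:8]/C#N`. Everything else stays put, including the partner `C[C:3](C1CC1)=[S:1]` with its thiocarbonyl carbon C3. The methyl case as drawn: `C/[CH:8]=[N+:2](/C)[O-:9].C[C:3](C1CC1)=[S:1]>>C[C@@H:8]1[N:2](C)[O:9][C@@:3](C)(C2CC2)[S:1]1`. The cyano case as drawn: `C/[N+:2]([O-:9])=[CH:8]/C#N.C[C:3](C1CC1)=[S:1]>>C[N:2]1[O:9][C@:3](C)(C2CC2)[S:1][C@H:8]1C#N`.

Reading the drawings: S1 bonds to C8 and O9 bonds to C3, so a ring of five atoms closes, running C8, N2, O9, C3, S1. C8-N2 drops to a single bond. S1-C3 drops to a single bond as well. The swapped group therefore sits directly on an atom that gains a bond, at one end of the new C8-S1.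

Questions for later me: what does the swap do to the barrier? What happens at C8 and at S1, the two ends of that new bond? Do the ends of O9-C3, away from the swapped group, register it at all? And where does each reaction end up?

Energies come next. The level is ωB97M-V/def2-TZVP//B3LYP-D3(BJ)/def2-SVP in the gas phase, the energies are given in electronic energy and a barrier is counted from the separated molecules, unless something else is named. Turning to the barrier of the pair, from the methyl member to the cyano member the barrier in electronic energy above the separated molecules at ωB97M-V/def2-TZVP//B3LYP-D3(BJ)/def2-SVP in the gas phase goes up by 2.0 kcal/mol, from 0.2 kcal/mol to 2.2 kcal/mol. Beside it stands a second comparison: the barrier in electronic energy above the separated molecules at B3LYP-D3(BJ)/def2-SVP in the gas phase for the cyano member, -1.8 kcal/mol, is higher than that for the methyl member, -4.3 kcal/mol.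

Now the transition states themselves, exo in each member. By bond order is meant the Wiberg bond order in the IAO basis, by charge the IAO charge, at B3LYP-D3(BJ)/def2-SVP. Start with the two new bonds and with C3: the two members are about the same in the share of its change in bond order that C8-S1 has made, the share of its change in bond order that O9-C3 has made and the charge on C3, all at the transition state. The other reacting atoms come next.

C8 carries the swapped group. What charge sits on it? The charge on C8 at the transition state of the cyano member, -0.07 e, is more negative than that at the transition state of the methyl member, 0.01 e. Over at the other new bond, what charge does O9 carry? The charge on O9 at the transition state of the cyano member, -0.39 e, is more positive than that at the transition state of the methyl member, -0.42 e.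

Where does each member end up? The reaction energy in electronic energy between the separate, relaxed molecules of the two sides at ωB97M-V/def2-TZVP//B3LYP-D3(BJ)/def2-SVP in the gas phase for the methyl member, -25.4 kcal/mol, and that for the cyano member, -24.6 kcal/mol, are about the same.

Back to C8-S1, whose sulfur end is still open. The charge on S1 at the transition state of the methyl member, -0.24 e, is more negative than that at the transition state of the cyano member, -0.16 e.

Does the barrier go along with the charge on S1 here?

In this pair the lower barrier in electronic energy above the separated molecules at ωB97M-V/def2-TZVP//B3LYP-D3(BJ)/def2-SVP in the gas phase goes with the more negative charge on S1 at the transition state.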